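Start with the drawings, as you would at the bench. The partner `CC(C)/[CH:5]=[S+:7]/[O-:3]` carries an isopropyl group on C5, with S7 in the middle of the chain and O3 at its end. The alkene `C/[CH:9]=[CH:4]/C(F)(F)F` has a methyl group on C9 and a trifluoromethyl group on C4. Its counterpart `CC/[CH:4]=[CH:9]/C` keeps the methyl group on C9 and has an ethyl group on C4. The step for the trifluoromethyl member is drawn as `CC(C)/[CH:5]=[S+:7]/[O-:3].C/[CH:9]=[CH:4]/C(F)(F)F>>CC(C)[C@H:5]1[S:7][O:3][C@H:9](C)[C@H:4]1C(F)(F)F`.

Two bonds form, C5-C4 and O3-C9, and the atoms C5, S7, O3, C9 and C4 close a ring of five. C5-S7 drops to a single bond. C4-C9 drops to a single bond as well. The group that changes stands directly on C4, an atom that gains a bond, and C9 is its neighbour across the alkene.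

What does putting a trifluoromethyl group in place of an ethyl group on C4 do to the barrier? And what happens at the bond growing from C4, and at the one growing from the neighbouring carbon?

The level is ωB97M-V/def2-TZVP//B3LYP-D3(BJ)/def2-SVP in the gas phase and the energies are given in electronic energy, unless something else is named; a barrier is counted from the separated molecules. For this swap on C4, from the ethyl member to the trifluoromethyl member the barrier in electronic energy above the separated molecules at ωB97M-V/def2-TZVP//B3LYP-D3(BJ)/def2-SVP in the gas phase goes down by 1.4 kcal/mol, from 19.3 kcal/mol to 17.9 kcal/mol.

Now the two transition states, bond by bond. Here by bond order is meant the Wiberg bond order in the IAO basis, at B3LYP-D3(BJ)/def2-SVP. Begin at C4, where the group sits, and at the overall progress of the new bonds: the two members are about the same in the mean share of their change in bond order that the two forming bonds have made and the share of its change in bond order that C5-C4 has made, all at the transition state.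

What about O3-C9, on the neighbouring carbon? The share of its change in bond order that O3-C9 has made at the transition state of the trifluoromethyl member, 37%, is larger than that at the transition state of the ethyl member, 30%. How do the two new bonds stand against each other in the trifluoromethyl member? O3-C9 and C5-C4 are about equally far along at the transition state of the trifluoromethyl member.

How evenly do the two bonds change in each member? The synchronicity at the transition state of the trifluoromethyl member, 0.99, is larger than that at the transition state of the ethyl member, 0.86. And where on the path do the two transition states stand? In the calculation, the transition state is early in both members.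

Where does the step end once the ring is closed? The reaction energy in electronic energy between the separate, relaxed molecules of the two sides at ωB97M-V/def2-TZVP//B3LYP-D3(BJ)/def2-SVP in the gas phase for the ethyl member, -35.0 kcal/mol, is lower than that for the trifluoromethyl member, -32.3 kcal/mol.

One further look at the two barriers comes from the method that gave the geometries: the barrier in electronic energy above the separated molecules at B3LYP-D3(BJ)/def2-SVP in the gas phase for the trifluoromethyl member, 5.5 kcal/mol, is lower than that for the ethyl member, 8.1 kcal/mol.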